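Bonds to make in `COC(=O)[N:7]=[N+:2]=[N-:4].CC(C)C[CH:9]=[CH2:3]>>COC(=O)[N:7]1[N:2]=[N:4][CH2:3][C@H:9]1CC(C)C`: N7-C9 and N4-C3, two new bonds that close a ring. Nothing is drawn as breaking outright. N7-N2 drops to a single bond, and C9-C3 drops to a single bond. N2-N4 is drawn double on both sides. The step drawn here, read from left to right, is a 1,3-dipolar cycloaddition of an azide to an alkene.

Reading the partners one at a time. The azide `COC(=O)[N:7]=[N+:2]=[N-:4]` has the methoxycarbonyl group on N7, and the chain of nitrogens runs N7, N2, N4. As drawn, N2 carries the formal plus charge and N4 the formal minus charge. The alkene `CC(C)C[CH:9]=[CH2:3]` has its double bond between C9 and C3: C9 carries the branched alkyl chain and one hydrogen, and C3 is a bare methylene end. The pairing is fixed by the drawing: N7 goes to C9, N4 goes to C3. So the two substituted atoms end up as ring neighbours. The product `COC(=O)[N:7]1[N:2]=[N:4][CH2:3][C@H:9]1CC(C)C` is a five-membered ring, free of formal charges as drawn, with the methoxycarbonyl group on N7, the branched chain on C9, and C9 drawn as a stereocentre. C3 sits in it as a ring methylene between N4 and C9.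

What I want from the path: where the saddle point lies, how high it stands, and how far the forming bonds have come at it. Note to self on conventions: unless something else is named, an energy here is an electronic energy at B3LYP-D3(BJ)/def2-SVP in the gas phase and a barrier is counted from the complex of the two partners. Likewise, bond orders are Wiberg bond orders in the IAO basis and charges are IAO charges.

Going along the path from the reactant end, then. Where does the transition state lie? The transition state comes at 46% of the stretch of the path in which the bonds change. Now to N7-C9 and N4-C3 at that place. Once 46% of the stretch of the path in which the bonds change lies behind, the electronic energy at B3LYP-D3(BJ)/def2-SVP in the gas phase has come to 18.4 kcal/mol above the complex of the two partners; N7-C9 measures 2.20 Å (bond order 0.28), N4-C3 measures 2.11 Å (0.38).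

How high is that saddle point? The climb comes out as a barrier of 18.4 kcal/mol in electronic energy above the complex of the two partners at B3LYP-D3(BJ)/def2-SVP in the gas phase. Beside it stands a barrier of 24.3 kcal/mol in electronic energy above the complex of the two partners at ωB97M-V/def2-TZVP//B3LYP-D3(BJ)/def2-SVP in the gas phase.

How far have the forming bonds come in bond order at the transition state? At the transition state the two forming bonds stand, on average, at 34% of their change in bond order; under 40% counts as early and over 60% as late, so it is early; the per cent of the stretch measures something else, the place on the way.

Along the path the bonds change in one stage. Back to N7-C9 and N4-C3. Once 75% of the stretch of the path in which the bonds change lies behind, the electronic energy at B3LYP-D3(BJ)/def2-SVP in the gas phase has come to 8.1 kcal/mol above the complex of the two partners; N7-C9 measures 1.94 Å (bond order 0.62), N4-C3 measures 1.71 Å (0.80). From the point at 75% of that stretch the energy has 30.3 kcal/mol yet to fall to the minimum at the product end of the path. The calculation gives a reaction energy that comes to -22.2 kcal/mol in electronic energy between the minima at the two ends of the path at B3LYP-D3(BJ)/def2-SVP in the gas phase.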